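`FC(F)(F)Oc1c[n:3][c:9]([N:7]=[N+:5]=[N-:2])cn1>>FC(F)(F)Oc1c[n:3]2[n:2][n:5][n:7][c:9]2cn1`

`FC(F)(F)c1c[n:3][c:9]([N:7]=[N+:5]=[N-:2])cn1>>FC(F)(F)c1c[n:3]2[n:2][n:5][n:7][c:9]2cn1`

The two reactions drawn here belong to one class: read from left to right, each is an azide-tetrazole ring closure.

The trifluoromethoxy member and the trifluoromethyl member share their whole reacting end. Each is a pyrazine, a six-membered ring with two nitrogens across from each other, and each carries an azide on C9, the ring carbon next to ring nitrogen N3. The azide chain runs from C9 through N7 and N5 to the end nitrogen N2, with a formal plus charge on N5 and a formal minus charge on N2. In both reactions N3-N2 forms, tying the end of the azide to the ring nitrogen. That is the one new bond drawn, and no bond breaks as drawn. C9-N7 gains double-bond character. Each product is neutral as drawn: a tetrazole ring of four nitrogens and one carbon, fused to the six-membered ring. The ring nitrogen and the carbon that carried the azide belong to both rings. The one group that changes stands on the ring carbon across from C9. The trifluoromethoxy member has it bound through oxygen, the trifluoromethyl member through carbon. That ring carbon gains no bond and loses none, and it stands next to no reacting atom: a ring carbon bearing hydrogen lies between it and N3.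

Both members' barriers are counted from the reactant at its lowest located minimum; the kind of energy and the level stay the same throughout: electronic energy, at B3LYP-D3(BJ)/def2-SVP; both media use one set of geometries, optimised in the gas phase; no lower barrier is named where the two lie within 1.0 kcal/mol.

In the gas phase the barrier is 23.8 kcal/mol for the trifluoromethoxy member and 22.1 kcal/mol for the trifluoromethyl member: the trifluoromethyl member has the lower barrier, by 1.7 kcal/mol.

The trifluoromethoxy member's barrier stands at 22.3 kcal/mol and the trifluoromethyl member's at 21.1 kcal/mol in a conductor-like polarizable continuum model of acetonitrile; the trifluoromethyl member's is the lower by 1.2 kcal/mol.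

The change from the gas phase to the conductor-like model of acetonitrile moves the trifluoromethoxy member's barrier by -1.5 kcal/mol and the trifluoromethyl member's by -1.0 kcal/mol; the trifluoromethyl member's barrier less the trifluoromethoxy member's makes a gap of -1.7 kcal/mol before the change and of -1.2 kcal/mol after, a move of 0.5 kcal/mol.

With 424 pairs of 368 reactions of this class counted, a gap moves by 0.3 kcal/mol in the median where a barrier moves by 1.0 kcal/mol (sizes alone), and by 0.5 kcal/mol or less in eight pairs of ten; counted over the 82 pairs whose gap is called in the gas phase: the same order in the conductor-like model of acetonitrile in 59, the other order in none, too close to call in 23; the count takes in this pair too.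

Turning to a further pair of the class, carry the gap over from the gas phase to the conductor-like model of acetonitrile unchanged and allow 0.5 kcal/mol, which covers eight cases of ten; a barrier by itself moves by 1.0 kcal/mol in the median, at least twice as far as a gap (0.3 kcal/mol); these numbers leave aside how near the continuum model comes to the truth.

This pair's gap moves by 0.5 kcal/mol, within the allowance of 0.5 kcal/mol; the order of the two holds, with the trifluoromethyl member the lower in the gas phase as in the conductor-like model of acetonitrile.

How often such an estimate holds was counted on some computed cases of the class; for further cases it may hold less often.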